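`COC(=O)[N:5]=[N+:8]=[N-:9].C[C:2](Oc1ccccc1)=[CH2:7]`

Ring of five atoms to keep in view: N5, N8 and N9 on the azide side, C7 and C2 on the alkene side. The reaction as drawn: `COC(=O)[N:5]=[N+:8]=[N-:9].C[C:2](Oc1ccccc1)=[CH2:7]>>COC(=O)[N:5]1[N:8]=[N:9][CH2:7][C@:2]1(C)Oc1ccccc1`. As drawn, from left to right, this step is a 1,3-dipolar cycloaddition of an azide to an alkene.

Reading the left side, the azide is a chain of three nitrogens. N5 carries the methoxycarbonyl group, N8 has the formal positive charge and N9 the formal negative charge. On the other partner, C2 carries a methyl group and a phenoxy group and is double-bonded to C7, the methylene end. Two bonds form, N5-C2 and N9-C7. Both ends of the nitrogen chain are then tied to the two alkene carbons, so a ring closes. N5-N8 drops to a single bond, and C2-C7 drops to a single bond. In the drawn product N8 and N9 are joined by a double bond and the formal charges are gone. C2 is now a ring carbon with four different neighbours: N5, C7, the methyl group and the oxygen of the phenoxy group. C7 is a ring methylene between N9 and C2. The ester group and the phenyl ring both stay outside the new ring.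

The two new bonds are what to track along the path, N9-C7 and N5-C2, each by its length and its bond order. Bond orders are Wiberg bond orders in the IAO basis. The energies need their convention as well. Unless something else is named, barriers are counted from the complex of the two partners and given in electronic energy, in the gas phase, at B3LYP-D3(BJ)/def2-SVP.

Look at the two pairs of atoms that are to be joined, N9 with C7 and N5 with C2: 25% into the stretch of the path in which the bonds change, the electronic energy at B3LYP-D3(BJ)/def2-SVP in the gas phase stands at 18.7 kcal/mol above the complex of the two partners; N5-C2 is 2.48 Å long (bond order 0.13), N9-C7 is 2.13 Å long (0.33).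

Where does the transition state lie? The transition state lies at 32% of the stretch of the path in which the bonds change. How high is that saddle point? The calculation has a barrier of 19.3 kcal/mol in electronic energy above the complex of the two partners at B3LYP-D3(BJ)/def2-SVP in the gas phase. Alongside it stands a barrier of 24.2 kcal/mol in electronic energy above the complex of the two partners at ωB97M-V/def2-TZVP//B3LYP-D3(BJ)/def2-SVP in the gas phase.

Do N9-C7 and N5-C2 change together or one after the other? Along the path N9-C7 changes before N5-C2. Where along the stretch does each one reach the middle of its change? N9-C7 has made half of its change by 35% of the stretch of the path in which the bonds change, and N5-C2 has made half of its change by 65% of that stretch.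

Now back to N5 and to C2, the carbon that carries the phenoxy group: 74% into the stretch of the path in which the bonds change, the electronic energy at B3LYP-D3(BJ)/def2-SVP in the gas phase stands at 5.7 kcal/mol above the complex of the two partners; N5-C2 is 1.96 Å long (bond order 0.56), N9-C7 is 1.50 Å long (0.96).

The path goes on beyond the point at 74% of that stretch: the energy there is still 24.7 kcal/mol above the minimum at the product end of the path. The calculation gives a -19.0 kcal/mol reaction energy in electronic energy between the minima at the two ends of the path at B3LYP-D3(BJ)/def2-SVP in the gas phase.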